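The tert-butyl member: `CS[C:1](=[S:6])[O:8][C@@H:3](C(C)(C)C)[CH3:7]>>CS[C:1]([SH:6])=[O:8].CC(C)(C)[CH:3]=[CH2:7]`. The isobutyl member: `CS[C:1](=[S:6])[O:8][C@@H:3](CC(C)C)[CH3:7]>>CS[C:1]([SH:6])=[O:8].CC(C)C[CH:3]=[CH2:7]`. Taken from left to right as drawn, the one reaction is a Chugaev elimination and so is the other.

One change between the two structures: the group on C3 is tert-butyl in the tert-butyl member and isobutyl in the isobutyl member. Left-hand side, each member: one molecule. C1 is double-bonded to S6 and single-bonded to O8, O8 is bonded to C3, and C3 carries the methyl carbon C7, which holds H7. Right-hand side, each member: two molecules. One contains C1, now double-bonded to O8, with S6 carrying the former H7; both members give this same molecule. The other is an alkene built on C3 and C7.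

New on the right: the H7-S6 bond. Gone: H7-C7 and C3-O8. C7-C3 rises to a double bond, O8-C1 rises to a double bond, and C1-S6 drops to a single bond.

The varied group sits directly on an atom whose bonds change: on the left on C3, the carbon bearing O8, and on the right on C3, an alkene carbon. In the tert-butyl member, C3 is bonded to a quaternary carbon carrying three methyl groups. In the isobutyl member, C3 is bonded to a methylene carbon, and the branching carbon with its two methyl groups stands one atom out from there.

The reaction energies compared come from the single level B3LYP-D3(BJ)/def2-SVP, for the gas phase; neither kind of energy has structures of its own: structures and harmonic frequencies are those of B3LYP-D3(BJ)/def2-SVP; right-hand side less left-hand side, taken between the separate, relaxed molecules of the two sides: that is either member's reaction energy; reaction energies are ranked with their signs, the more negative being the lower, and not ranked at 1.0 kcal/mol or less apart; each free energy is that of ideal gases at 1 atm and 298.15 K; both reactions split one molecule into two; the entropy gained with the new free motion enters only the free energy, with a minus sign. The tert-butyl member has a reaction energy of 14.6 kcal/mol in electronic energy, the isobutyl member one of 18.8 kcal/mol; the two differ by 4.2 kcal/mol, with the tert-butyl member the lower. In free energy, -3.1 kcal/mol is computed as the reaction energy of the tert-butyl member, 1.0 kcal/mol as that of the isobutyl member: a difference of 4.1 kcal/mol, and the tert-butyl member lies lower. Subtracting the tert-butyl member's reaction energy from the isobutyl member's gives the energy of a formal exchange: the isobutyl member's reaction forwards, the tert-butyl member's backwards. The shifts from electronic energy to free energy are -17.7 kcal/mol (the tert-butyl member) and -17.8 kcal/mol (the isobutyl member); with its sign, the difference is +4.2 kcal/mol before and +4.1 kcal/mol after the change, 0.1 kcal/mol apart. The count for this class covers 75 pairs built from 92 reactions: this change of the kind of energy shifts a reaction energy by 18.4 kcal/mol and the difference within a pair by 0.6 kcal/mol, median sizes; in eight pairs out of ten the difference changes by at most 0.9 kcal/mol; for the 61 pairs that can be ranked in electronic energy, the ranking in free energy is the same in 57, reversed in none and too close to call in 4; this pair was itself counted. On a further pair from this class, no correction is applied: the difference in electronic energy is taken over in free energy, and eight times out of ten that misses by 0.9 kcal/mol or less; the lower member stays the lower in 57 of 61 pairs that can be ranked; single reaction energies are shifted at least twice as much, 18.4 kcal/mol against 0.6 kcal/mol in the median; whether the harmonic treatment is right in itself, these counts do not say. For this pair the rule is off by 0.1 kcal/mol, a miss within the 0.9 kcal/mol that covers eight pairs in ten; the tert-butyl member stays the lower member, in electronic energy and in free energy.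

How often such an estimate holds was counted on some computed cases of the class; for further cases it may hold less often.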